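`CC(C)(C)[N:1]([C:4](C)=[O:2])[SiH3:9]`

Look first at what sits around the reacting atoms. N1 carries a tert-butyl group and a silyl group, and it is joined to C4, the carbonyl carbon. C4 bears a methyl group and a double bond to O2. Here is the step as drawn: `CC(C)(C)[N:1]([C:4](C)=[O:2])[SiH3:9]>>CC(C)(C)/[N:1]=[C:4](\C)[O:2][SiH3:9]`. As drawn, from left to right, this step is a 1,3-shift of a silyl group from nitrogen to oxygen. What must change? Si9-O2 forms and Si9-N1 breaks. N1-C4 rises to a double bond, and C4-O2 drops to a single bond.

How high should such a shift be? The forecaster pictured silicon bridging N1 and O2 at the saddle point. It reasoned that silicon would tolerate this bridging well. The forecaster argued that the rigid amide would keep the needed geometry close at hand, and it expected the small silyl group to keep the barrier toward the lower end. The forecaster expected a cost from the bridged arrangement, and it expected a second cost from disrupting the amide conjugation while the silicon-oxygen bond was only partly formed.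

Where should the step end? The forecaster reasoned that the tert-butyl and silyl groups would burden N1, and that moving silicon to oxygen would relieve it. The forecaster thought a silicon-oxygen bond stronger than a silicon-nitrogen bond, and it expected the lost amide conjugation to work against the product. The forecaster judged that these two effects would nearly cancel, and it concluded that the relief at N1 should tip the balance toward the product.

Now to the calculation. The level is ωB97M-V/def2-TZVP//B3LYP-D3(BJ)/def2-SVP in the gas phase and the energies are given in electronic energy, unless something else is named; a barrier is counted from the reactant at its lowest located minimum. The climb comes out as a 5.9 kcal/mol barrier in electronic energy above the reactant at its lowest located minimum at ωB97M-V/def2-TZVP//B3LYP-D3(BJ)/def2-SVP in the gas phase. The blind forecast of 24.0 kcal/mol for the barrier in electronic energy above the reactant at its lowest located minimum at ωB97M-V/def2-TZVP//B3LYP-D3(BJ)/def2-SVP in the gas phase lies 18.1 kcal/mol over the calculated value.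

What happens as you leave the bare electronic energy? Bring in zero-point energy and you reach a 5.0 kcal/mol barrier in electronic energy with zero-point energy above the reactant at its lowest located minimum at ωB97M-V/def2-TZVP//B3LYP-D3(BJ)/def2-SVP in the gas phase. Enthalpy is next, with a 4.9 kcal/mol barrier in enthalpy above the reactant at its lowest located minimum at ωB97M-V/def2-TZVP//B3LYP-D3(BJ)/def2-SVP in the gas phase. Free energy comes after it, with a 4.4 kcal/mol barrier in free energy (harmonic, 1 atm) above the reactant at its lowest located minimum at ωB97M-V/def2-TZVP//B3LYP-D3(BJ)/def2-SVP in the gas phase. For the low modes, the treatment after Grimme brings a 4.8 kcal/mol barrier in free energy (low modes after Grimme, 1 atm) above the reactant at its lowest located minimum at ωB97M-V/def2-TZVP//B3LYP-D3(BJ)/def2-SVP in the gas phase.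

What is a standard state? It is the reference pressure or concentration at which each species in a free energy is taken to stand. Take the molar reference, and the harmonic treatment shows a 4.4 kcal/mol barrier in free energy (harmonic, 1 M) above the reactant at its lowest located minimum at ωB97M-V/def2-TZVP//B3LYP-D3(BJ)/def2-SVP in the gas phase. With the Grimme treatment, that reference shows a 4.8 kcal/mol barrier in free energy (low modes after Grimme, 1 M) above the reactant at its lowest located minimum at ωB97M-V/def2-TZVP//B3LYP-D3(BJ)/def2-SVP in the gas phase.

From where is the climb counted? The path has a zero of its own, and from it you read a 5.9 kcal/mol barrier in electronic energy above the minimum at the reactant end of the path at ωB97M-V/def2-TZVP//B3LYP-D3(BJ)/def2-SVP in the gas phase.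

Where does the step lead? The step delivers a reaction energy in electronic energy between the minima at the two ends of the path at ωB97M-V/def2-TZVP//B3LYP-D3(BJ)/def2-SVP in the gas phase that comes to -1.3 kcal/mol. You also meet a reaction energy in electronic energy between the minima at the two ends of the path at B3LYP-D3(BJ)/def2-SVP in the gas phase that comes to -0.1 kcal/mol. You finally reach a reaction energy in electronic energy between the separate, relaxed molecules of the two sides at ωB97M-V/def2-TZVP//B3LYP-D3(BJ)/def2-SVP in the gas phase that comes to -1.3 kcal/mol. The blind forecast of -3.0 kcal/mol for the reaction energy in electronic energy between the separate, relaxed molecules of the two sides at ωB97M-V/def2-TZVP//B3LYP-D3(BJ)/def2-SVP in the gas phase lies 1.7 kcal/mol under the calculated value and counts as a hit.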